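Let us put the two molecules on the board, `Clc1cccc([N:7]=[N+:1]=[N-:2])c1` and `c1coc([C:8]#[CH:6])n1`, and read off what sits where. On the azide, N7 carries the chlorophenyl ring, with the chlorine meta to the azide chain. N1 stands in the middle of the chain with its formal positive charge, and N2 is the terminal nitrogen with its formal negative charge and no substituent. On the alkyne, C8 carries the oxazole ring, attached through the ring carbon that lies between the ring oxygen and the ring nitrogen, and C6 carries a hydrogen. Two new bonds form on each path, and they close a ring of five atoms. Every atom of both molecules ends up in the product. The two ends of the azide can meet the two ends of the triple bond in two ways, so we draw both.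

One pairing, the substituted carbon at terminal nitrogen path, is `Clc1cccc([N:7]=[N+:1]=[N-:2])c1.c1coc([C:8]#[CH:6])n1>>Clc1cccc(-[n:7]2[n:1][n:2][c:8](-c3ncco3)[cH:6]2)c1`. Here N7-C6 forms and N2-C8 forms. In its product, `Clc1cccc(-[n:7]2[cH:6][c:8](-c3ncco3)[n:2][n:1]2)c1`, C6 with its hydrogen stands next to N7, and the oxazole ring sits on the neighbouring atom C8. The other pairing, the substituted carbon at substituted nitrogen path, is `Clc1cccc([N:7]=[N+:1]=[N-:2])c1.c1coc([C:8]#[CH:6])n1>>Clc1cccc(-[n:7]2[n:1][n:2][cH:6][c:8]2-c2ncco2)c1`. Here N7-C8 forms and N2-C6 forms. In its product, `Clc1cccc(-[n:7]2[n:1][n:2][cH:6][c:8]2-c2ncco2)c1`, C8 is bonded straight to N7, and the two rings sit on neighbouring atoms.

What should someone make of this fork from the drawings alone? The forecaster mistook N2 for the nucleophilic end of the azide and N7 for its electrophilic end, though in an azide the substituted nitrogen is the nucleophilic end and the terminal nitrogen the electrophilic one. It reasoned that the oxazole ring would be a mild acceptor and would leave C6 the more electrophilic end of the triple bond. From these premises, the forecaster expected a weak electronic pull toward bonding N2 to C6. The forecaster argued that this closure would force the two rings side by side, where both would have to twist and lose conjugation. The other closure should keep the rings apart and let the oxazole ring stay coplanar with the forming ring. The forecaster judged that the penalty of the side-by-side rings would outweigh the electronic pull. The forecaster expected that the path with the substituted carbon at the terminal nitrogen would have the lower barrier. The forecaster judged that the gap would be just large enough to count.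

The level is ωB97M-V/def2-TZVP//B3LYP-D3(BJ)/def2-SVP in the gas phase, the energies are given in electronic energy and a barrier is counted from the separated molecules, unless something else is named. On the order of the two barriers, the blind forecast that the substituted carbon at terminal nitrogen path would have the lower barrier does not hold: the barrier in electronic energy above the separated molecules at ωB97M-V/def2-TZVP//B3LYP-D3(BJ)/def2-SVP in the gas phase on the substituted carbon at substituted nitrogen path, 18.0 kcal/mol, is lower than that on the substituted carbon at terminal nitrogen path, 19.5 kcal/mol. The blind forecast of 1.2 kcal/mol for the gap by which the substituted carbon at terminal nitrogen path would lie below the other, both barriers taken in electronic energy above the separated molecules at ωB97M-V/def2-TZVP//B3LYP-D3(BJ)/def2-SVP in the gas phase, came out 2.7 kcal/mol too large. The substituted carbon at substituted nitrogen path is favoured over the substituted carbon at terminal nitrogen path, of the paths computed, and the barrier in electronic energy above the separated molecules at ωB97M-V/def2-TZVP//B3LYP-D3(BJ)/def2-SVP in the gas phase of the substituted carbon at terminal nitrogen path lies 1.5 kcal/mol above that of the substituted carbon at substituted nitrogen path.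

Now we walk each path to its saddle point and ask what sets the two transition states apart. We fix our measure of bond change on the board: bond orders are Wiberg bond orders in the IAO basis, at B3LYP-D3(BJ)/def2-SVP. For the position on the path, the transition state is early in both paths.

Take the path that joins C8 to N2. The saddle point shows N7-C6 at 2.16 Å and N2-C8 at 2.23 Å at the transition state of the substituted carbon at terminal nitrogen path. N7-C6 and N2-C8 are about equally far along at the transition state of the substituted carbon at terminal nitrogen path.

Now we turn to the path that joins C8 to N7. Here N2-C6 at the transition state of the substituted carbon at substituted nitrogen path, 2.06 Å, is shorter than N7-C8, 2.29 Å.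

We set the two saddle points next to each other, one question at a time. For the progress of the forming bonds, the mean share of their change in bond order that the two forming bonds have made at the transition state of the substituted carbon at substituted nitrogen path, 22%, and that at the transition state of the substituted carbon at terminal nitrogen path, 22%, are about the same. As for synchronicity, the synchronicity at the transition state of the substituted carbon at terminal nitrogen path, 0.96, is larger than that at the transition state of the substituted carbon at substituted nitrogen path, 0.81.

Past the saddle points stand the two products, and we write their energies beside each other: the reaction energy in electronic energy between the separate, relaxed molecules of the two sides at ωB97M-V/def2-TZVP//B3LYP-D3(BJ)/def2-SVP in the gas phase on the substituted carbon at substituted nitrogen path, -72.5 kcal/mol, is higher than that on the substituted carbon at terminal nitrogen path, -74.9 kcal/mol. Our last line on the board puts the two barriers side by side again: the barrier in electronic energy above the separated molecules at B3LYP-D3(BJ)/def2-SVP in the gas phase on the substituted carbon at substituted nitrogen path, 11.8 kcal/mol, is lower than that on the substituted carbon at terminal nitrogen path, 14.3 kcal/mol.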